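The forecaster could see the structures, the bonds that change, the level, the medium and what was asked; it could see no number of the calculation. The step as drawn is `CC(=O)[N-:5]/[N+:3](C)=[N:8]/C.C/[CH:7]=[CH:6]/CC#N>>CC(=O)[N:5]1[N:3](C)[N:8](C)[C@@H:7](C)[C@@H:6]1CC#N`. The step drawn here, read from left to right, is a 1,3-dipolar cycloaddition of an azimine to an alkene. Partner A is `C/[N:8]=[N+:3](\C)[N-:5]C(C)=O`, which bears N3, N5 and N8, and partner B is `C/[CH:7]=[CH:6]/CC#N`, which bears C6 and C7.

Partner A is an open chain of three nitrogens, with N3 at its centre. N5 bears the acetyl group and the formal negative charge. N3 bears a methyl group and the formal positive charge. N8 bears a methyl group and is drawn doubly bonded to N3. Partner B has its double bond between C6 and C7. C7 bears a methyl group, and C6 bears a methylene that carries the cyano group. These two groups are drawn on opposite sides of the double bond. Two bonds form, N8-C7 and N5-C6, and N3 takes part in neither of them. N8-N3 drops to a single bond, and C7-C6 drops to a single bond. The acetyl group stays on N5 throughout, and the cyano group stays on its methylene. The product, `CC(=O)N1[C@@H](CC#N)[C@H](C)N(C)N1C`, is a five-membered ring of three nitrogens and two carbons. One ring nitrogen carries the acetyl group and the other two carry methyl groups, while one ring carbon carries a methyl group and the other a cyanomethyl group.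

The forecaster reasoned that the acetyl group on N5 would spread the negative charge into its carbonyl. It reasoned that this would lower the filled orbital of the dipole and make N5 a weaker nucleophile. The forecaster thought that the methylene would insulate the cyano group from the double bond, so that C6 and C7 should behave like the carbons of an ordinary dialkylethylene. Donation from the alkene into the empty orbital of the dipole was thought to carry the interaction, with a large coefficient expected on N8. From this the forecaster expected N8-C7 to be the more advanced bond, and N5-C6 was expected to trail it. The forecaster judged that the polarity match would be weak and that the acetamido group would need to twist, which should keep the barrier from being low. It reasoned that the inherent reactivity of the azimine should keep the barrier from being high. The forecaster inferred a central transition state, with forming bonds that would be neither very long nor near their product length.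

The optimised saddle point carries a single imaginary frequency of 375i cm-1. Along the path the bonds change in one stage. Of the stretching of the two forming bonds in the imaginary mode, N8-C7 makes up 61%.

Now the new bond at C7. The optimised structure has N8-C7 at 2.01 Å at the transition state. The forecast of 2.10 Å for N8-C7 is 0.09 Å longer than the calculated value and counts as a hit.

The new bond at C6 comes next, and here the structure has N5-C6 at 2.09 Å. The forecast of 2.30 Å for N5-C6 is 0.21 Å longer than the calculated value. The product end of the path has N8-C7 at 1.46 Å at the product end of the path and N5-C6 at 1.47 Å.

Bond orders are Wiberg bond orders in the IAO basis, at B3LYP-D3(BJ)/def2-SVP. The two new bonds show a bond order of 0.47 for N8-C7 at the transition state and a bond order of 0.39 for N5-C6. Within the partners, the same structure has a bond order of 1.29 for N8-N3 and a bond order of 1.39 for C7-C6. How far has each new bond come? N8-C7 has made 47% of its change in bond order, and N5-C6 has made 40% of its change in bond order. The pair has a synchronicity of 0.91 at the transition state. On average the two forming bonds stand at 43% of their change in bond order at the transition state. The blind forecast that the transition state would be central holds: this is a central transition state.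

For the energies, barriers are counted from the complex of the two partners; unless something else is named they are given in electronic energy, in the gas phase, at ωB97M-V/def2-TZVP//B3LYP-D3(BJ)/def2-SVP. Among the frontier orbitals, the gap from the HOMO of partner B to the LUMO of partner A at B3LYP-D3(BJ)/def2-SVP, 5.2 eV, is smaller than the gap from the HOMO of partner A to the LUMO of partner B at B3LYP-D3(BJ)/def2-SVP, 6.5 eV. The price of bending each partner into place comes next. The electronic distortion energy of partner A at B3LYP-D3(BJ)/def2-SVP in the gas phase, 9.7 kcal/mol, is smaller than that of partner B, 14.7 kcal/mol. The 9.7 kcal/mol of electronic energy to distort partner A, the 14.7 kcal/mol of electronic energy to distort partner B and the electronic interaction energy of -18.9 kcal/mol between them add up to the barrier of 5.5 kcal/mol in electronic energy above the separated molecules at B3LYP-D3(BJ)/def2-SVP in the gas phase. Between the two ends of the path the calculation has a reaction energy of -31.1 kcal/mol in electronic energy between the minima at the two ends of the path at ωB97M-V/def2-TZVP//B3LYP-D3(BJ)/def2-SVP in the gas phase. The climb from the complex of the two partners comes out as a 23.0 kcal/mol barrier in electronic energy above the complex of the two partners at ωB97M-V/def2-TZVP//B3LYP-D3(BJ)/def2-SVP in the gas phase. The blind forecast of 20.0 kcal/mol for the barrier in electronic energy above the complex of the two partners at ωB97M-V/def2-TZVP//B3LYP-D3(BJ)/def2-SVP in the gas phase lies 3.0 kcal/mol under the calculated value.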